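In `Cc1cn(C/C(=C\CO)C[OH:1])c(=O)[nH]c1=O.Cn1cc[n+:7]([C:5](C)=O)c1.CC(C)C(=O)[O-:4]>>Cc1cn(C/C(=C\CO)C[O:1][C:5](C)=O)c(=O)[nH]c1=O.CC(C)C(=O)[OH:4].Cn1cc[n:7]c1`, the bonds O1-C5 and H1-O4 form, and the bonds C5-N7 and O1-H1 break. The change drawn is an acyl transfer from an acyl imidazolium ion to an alcohol, with a carboxylate taking the proton. In the substrate, O1 is the oxygen of a hydroxyl group on a methylene carbon, and H1 is the hydrogen of that hydroxyl group. This methylene carbon is attached to a carbon of the alkene, and the other alkene carbon bears a second hydroxymethyl group, whose oxygen takes no part in the bonds that change. In the acetyl methylimidazolium, the ring nitrogen N7 is drawn with the formal positive charge and is bonded to C5, the carbonyl carbon of the acetyl group. C5 also bears a methyl group and the carbonyl oxygen. O4 is an oxygen of the carboxylate group of the isobutyrate and is drawn with a formal negative charge. In the products, C5 is bonded to O1 in an ester, N7 is a neutral ring nitrogen, and the former H1 is bonded to O4 in the carboxylic acid.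

What do the structures leave open? At the transition state, how long are O1-C5 and C5-N7, and is H1 nearer to O1 or to O4? The calculation places O1-C5 at 1.81 Å and H1-O4 at 1.26 Å and C5-N7 at 1.53 Å and O1-H1 at 1.16 Å at the saddle. Beside these stand a C5-N7 distance of 1.47 Å at the reactant end of the path and an O1-H1 distance of 0.99 Å at the start of the path. The forming bonds reach an O1-C5 distance of 1.34 Å at the product end and an H1-O4 distance of 1.03 Å at the path's end. As a second gauge of the transition state, bond orders are of Wiberg's kind, computed with GFN2-xTB. How far has each bond changed there? The forming bonds appear as O1-C5 with a bond order of 0.43 at the saddle and H1-O4 with a bond order of 0.37. The breaking bonds appear as C5-N7 with a bond order of 0.80 and O1-H1 with a bond order of 0.46.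

How high does the barrier lie, and where does the step come out in energy? For the energies, the zero is the minimum at the start of the path, with gas-phase electronic energy; at the start of the path the molecules form one complex. The source of both geometries and energies is the neural network potential OrbMol v2. The potential stands in for ωB97M-V/def2-TZVPD. Each electronic energy carries a correction from a small network trained on related steps at the potential's target DFT level. The computation finds a barrier of 5.7 kcal/mol. For the whole step, the counterpart is a reaction energy of -27.5 kcal/mol, between the two end minima, the products staying together as one complex. The barrier counts from one arrangement and conformer of the partners, and a lower one is not ruled out. The electronic energies include no zero-point energy, and a hydrogen moves in this step. Not drawn is a hydrogen bond at the end, from the former H1 to N7. A hydrogen bond that is not drawn joins a hydroxyl hydrogen that stays on its atom to an oxygen (two bonds from O4) at all three points. The path ends with the imidazole off the carbon, and a shallow adduct in between cannot be ruled out at the reference level.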